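`N#[C:5][CH:1]1[CH:8]=[N:2][C:6](N)=[N:3]1`

Two bonds carry this rearrangement: C1-C5 breaks and N3-C5 forms. The reactant `N#[C:5][CH:1]1[CH:8]=[N:2][C:6](N)=[N:3]1` is a five-membered ring in which C1 is the one saturated ring carbon. It bears a hydrogen and the cyano group, whose carbon is C5. C1 is bonded to N3 on one side and to C8 on the other. The product `N#[C:5][n:3]1[c:6](N)[n:2][cH:8][cH:1]1` has the same ring atoms, and the cyano group now stands on N3, the ring neighbour of C1. The cyano carbon thus changes its partner between two adjacent atoms, and C1, N3 and C5 form a ring of three atoms at the saddle point.

The rest of the ring is redrawn as well. In the reactant C6-N3 is drawn double and drops to a single bond, while C8-C1 is drawn single and rises to a double bond. Likewise C8-N2 drops to a single bond and C6-N2 rises to a double bond. The amino group stands on C6 on both sides and takes no drawn part in the change.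

Several questions are open at this stage. How closely is C5 held by each of its two partners at the saddle point? How far has each of the two bonds changed? What has become of the ring bonds there?

On the geometry, the calculation gives 1.62 Å for C1-C5 and 1.55 Å for N3-C5 at the transition state. For what follows, bond orders are Wiberg bond orders in the IAO basis and charges are IAO charges, at B3LYP-D3(BJ)/def2-SVP on the data set's geometries. The calculation gives C1-C5 with a bond order of 0.63 at the transition state and N3-C5 with a bond order of 0.70. On each bond's share of its change: C1-C5 has made 37% of its change in bond order, and N3-C5 has made 61% of its change in bond order. On their mean, the two forming and breaking bonds have made 49% of their change in bond order on average, and the transition state is central.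

Among the ring bonds, the calculation finds C6-N3 with a bond order of 1.21 at the transition state and C8-C1 with a bond order of 1.26. For the remaining pair it finds C8-N2 with a bond order of 1.49 and C6-N2 with a bond order of 1.34.

How is charge spread over the three-membered ring? The calculation places C5 with a charge of 0.17 e, N3 with a charge of -0.27 e and C1 with a charge of -0.09 e.

What remains is the cost of the step. On the convention for the energies: barriers are counted from the reactant as the data set optimised it on its own; unless something else is named they are given in electronic energy, in the gas phase, at B3LYP-D3/TZVP. The energies are the RGD1 data set's own, at B3LYP-D3/TZVP; the set assigned the saddle point to this reaction with a trained classifier and reports no path followed from it at a DFT level; bond orders and charges are ours, at B3LYP-D3(BJ)/def2-SVP on the data set's geometries. The data set lists this step in the opposite direction: the side told here as the reactant is the one that it lists as the product, and the barrier told here is counted from the data set's own energies of the saddle point and of that side. For the shift of the cyano group the calculation gives a 49.1 kcal/mol barrier in electronic energy at B3LYP-D3/TZVP in the gas phase (above the reactant as the data set optimised it on its own). How do the two sides compare? The calculation gives a reaction energy in electronic energy at B3LYP-D3/TZVP in the gas phase (between the molecules of the two sides, each as the data set optimised it on its own) that comes to -1.7 kcal/mol. For the way back it gives a 50.8 kcal/mol reverse barrier in electronic energy at B3LYP-D3/TZVP in the gas phase (above the product as the data set optimised it on its own).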